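The first thought on seeing `O=c1o[cH:9][cH:1][cH:4][c:7]1C(F)(F)F.Br[C:3]#[CH:5]>>O=C1O[C@@H:9]2[CH:1]=[CH:4][C@@:7]1(C(F)(F)F)[CH:5]=[C:3]2Br` goes to the six-membered ring on the left. Its oxygen is bonded to C9 and to the carbonyl carbon, and the trifluoromethyl group sits on C7, next to that carbonyl. C7 and C9 face each other across the ring, with C1 and C4 on one side and the oxygen and the carbonyl carbon on the other. The second molecule holds two carbons joined by a triple bond, with bromine on C3 and hydrogen on C5. Two bonds form, C7-C5 and C9-C3, and they tie both ends of the alkyne to the ring. As drawn, from left to right, this step is a Diels-Alder reaction of a 2-pyrone with an alkyne. Partner A is `O=c1o[cH:9][cH:1][cH:4][c:7]1C(F)(F)F`, which bears C1, C4, C7 and C9, and partner B is `[CH:5]#[C:3]Br`, which bears C3 and C5.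

The forecaster reasoned that the ring would act as the diene and the alkyne as the dienophile, with C9 and C7 as the diene termini. It judged that both new bonds would form in a single transition state. The forecaster reasoned that the ring oxygen would donate into C9, and mistook this carbon for the nucleophilic end, though in this pyrone it is the electrophilic one. It reasoned, also mistakenly, that the carbonyl and the trifluoromethyl group would together make C7 the electron-poor end, when in fact they make the far end, C9, the electron-poor one. The forecaster expected C5 to be the smaller alkyne carbon and C3 the more electrophilic one. On its mistaken view of the ring, pairing the supposedly nucleophilic C9 with the electrophilic C3 should give the tighter of the two new bonds. The forecaster reasoned that C7-C5 should stay noticeably longer, because the trifluoromethyl group on C7 would stand in its way and because C7 would be turning into a quaternary center. The forecaster thought that both forming bonds should still lie beyond covalent lengths at the transition state. It judged that the transition state should sit roughly midway along the path, and it called that position central. The forecaster argued that the barrier should exceed that of a typical activated diene with a typical activated alkene. It reasoned that the diene would be electron poor and that the dienophile would not be strongly matched to it. It expected a further cost from the stabilization that the pyrone ring would have to sacrifice.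

The calculation takes up these points one at a time. Along the reaction coordinate, the path runs in one stage, and the saddle point has a single imaginary frequency of 484i cm-1. Of the stretching of the two forming bonds in the imaginary mode, C7-C5 makes up 30%.

The geometry of the saddle point comes next. For the bond at the trifluoromethyl carbon, the optimised structure has C7-C5 at 2.31 Å at the transition state, against C7-C5 at 1.53 Å at the product end of the path. The blind forecast of 2.42 Å for C7-C5 at the transition state is 0.11 Å longer than the calculated value and counts as a hit. The other new bond shows C9-C3 at 2.19 Å, against C9-C3 at 1.52 Å at the product end of the path. The blind forecast of 2.15 Å for C9-C3 at the transition state is 0.04 Å shorter than the calculated value and counts as a hit. Side by side, C7-C5 at the transition state, 2.31 Å, is longer than C9-C3, 2.19 Å.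

Electron distribution gives a second view of the same structure, and bond orders are Wiberg bond orders in the IAO basis and charges are IAO charges, at B3LYP-D3(BJ)/def2-SVP. For the two new bonds, the bond order of C7-C5 at the transition state, 0.29, and that of C9-C3, 0.34, are about the same. The drawn product has a double bond at C4-C1, single bonds at C7-C4 and C1-C9, and a double bond at C5-C3. At the saddle point the ring carries a C4-C1 bond order of 1.45 at the transition state, a C7-C4 bond order of 1.38 and a C1-C9 bond order of 1.36. The former triple bond shows a C5-C3 bond order of 2.44.

How far have the two new bonds come? C7-C5 has made 30% of its change in bond order, and C9-C3 has made 34% of its change in bond order. At the transition state, C9-C3 and C7-C5 are about equally far along. The two forming bonds have made 32% of their change in bond order on average at the transition state. The blind forecast that the transition state would be central does not hold: the transition state is early.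

The energies close the account. Energies are given in electronic energy at ωB97M-V/def2-TZVP//B3LYP-D3(BJ)/def2-SVP in the gas phase, unless something else is named, and a barrier is counted from the complex of the two partners. The step as a whole comes to a -40.4 kcal/mol reaction energy in electronic energy between the minima at the two ends of the path at ωB97M-V/def2-TZVP//B3LYP-D3(BJ)/def2-SVP in the gas phase. Bending each partner into its saddle-point shape has a price, and the electronic distortion energy of partner B at B3LYP-D3(BJ)/def2-SVP in the gas phase, 14.7 kcal/mol, is smaller than that of partner A, 18.6 kcal/mol. Against this price stands an electronic interaction energy of -15.6 kcal/mol between the two distorted partners at the transition state at B3LYP-D3(BJ)/def2-SVP in the gas phase. The 18.6 kcal/mol of electronic energy to distort partner A, the 14.7 kcal/mol of electronic energy to distort partner B and the electronic interaction energy of -15.6 kcal/mol between them add up to the barrier of 17.7 kcal/mol in electronic energy above the separated molecules at B3LYP-D3(BJ)/def2-SVP in the gas phase. The last energy is a barrier in electronic energy above the complex of the two partners at ωB97M-V/def2-TZVP//B3LYP-D3(BJ)/def2-SVP in the gas phase that comes to 27.1 kcal/mol. The blind forecast of 27.0 kcal/mol for the barrier in electronic energy above the complex of the two partners at ωB97M-V/def2-TZVP//B3LYP-D3(BJ)/def2-SVP in the gas phase lies 0.1 kcal/mol under the calculated value and counts as a hit.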